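`Brc1ccc([N:8]2[C:5](c3ccccc3)=[CH:3][C:2](=[O:9])[C:7]2=[O:1])cc1`

Let us begin at the board with what sits on the reacting atoms. N8 carries a bromophenyl group, and C5 next to it carries a phenyl group. C3 bears one hydrogen and is drawn double-bonded to C5. C2 holds O9 as a carbonyl group, C7 holds O1 as a second carbonyl group, and C2 and C7 are directly bonded. C7 closes the ring by its bond to N8. The drawn ring has five atoms.

We write the whole step out: `Brc1ccc([N:8]2[C:5](c3ccccc3)=[CH:3][C:2](=[O:9])[C:7]2=[O:1])cc1>>Brc1ccc(/[N:8]=[C:5](\c2ccccc2)[CH:3]=[C:2]=[O:9])cc1.[C-:7]#[O+:1]`.

As drawn, from left to right, this step is a loss of carbon monoxide from a pyrrole-2,3-dione to an imidoylketene.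

As drawn, N8-C7 and C7-C2 both break, and C7 departs with O1. On what remains, N8-C5 rises to a double bond, C3-C5 drops to a single bond, and C2-C3 rises to a double bond.

How hard should that be? The forecaster reasoned that the two adjacent carbonyl groups would repel each other through their oxygens, and that this would lower the cost of breaking C7-C2. It expected both bonds to break in one orbital-allowed event. The forecaster judged that the strong triple bond of carbon monoxide and the new conjugation would pay for part of the two broken bonds. It concluded that the step would remain uphill in electronic energy.

Now we fix our reference on the board. Unless something else is named, an energy here is an electronic energy at ωB97M-V/def2-TZVP on geometries from B3LYP-D3(BJ)/def2-SVP in the gas phase, and a barrier is counted from the minimum at the reactant end of the path.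

For the climb to the saddle point, the calculation gives a 39.8 kcal/mol barrier in electronic energy above the minimum at the reactant end of the path at ωB97M-V/def2-TZVP//B3LYP-D3(BJ)/def2-SVP in the gas phase.

The blind forecast of 33.0 kcal/mol for the barrier in electronic energy above the minimum at the reactant end of the path at ωB97M-V/def2-TZVP//B3LYP-D3(BJ)/def2-SVP in the gas phase came out 6.8 kcal/mol too low.

Let us now walk through the kinds of energy for this same saddle point. Zero-point energy is the vibrational energy that a molecule keeps even at the bottom of its potential well.

With that term included, we write down a 36.5 kcal/mol barrier in electronic energy with zero-point energy above the minimum at the reactant end of the path at ωB97M-V/def2-TZVP//B3LYP-D3(BJ)/def2-SVP in the gas phase. Enthalpy comes next, with a 37.3 kcal/mol barrier in enthalpy above the minimum at the reactant end of the path at ωB97M-V/def2-TZVP//B3LYP-D3(BJ)/def2-SVP in the gas phase. Free energy brings a 34.9 kcal/mol barrier in free energy (harmonic, 1 atm) above the minimum at the reactant end of the path at ωB97M-V/def2-TZVP//B3LYP-D3(BJ)/def2-SVP in the gas phase. Treating the low modes after Grimme, we have a 35.5 kcal/mol barrier in free energy (low modes after Grimme, 1 atm) above the minimum at the reactant end of the path at ωB97M-V/def2-TZVP//B3LYP-D3(BJ)/def2-SVP in the gas phase.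

Now we change the standard state, and the harmonic entry becomes a 34.9 kcal/mol barrier in free energy (harmonic, 1 M) above the minimum at the reactant end of the path at ωB97M-V/def2-TZVP//B3LYP-D3(BJ)/def2-SVP in the gas phase. The matching low-mode entry is a 35.5 kcal/mol barrier in free energy (low modes after Grimme, 1 M) above the minimum at the reactant end of the path at ωB97M-V/def2-TZVP//B3LYP-D3(BJ)/def2-SVP in the gas phase.

Next we keep the geometries and change the method: on the geometries optimised at B3LYP-D3(BJ)/def2-SVP, the saddle point's and those of the minima on both sides, the barrier in electronic energy above the minimum at the reactant end of the path in the gas phase comes to 40.7 kcal/mol at B3LYP-D3(BJ)/def2-SVP, 38.5 kcal/mol at B3LYP/6-31G(d), 41.4 kcal/mol at M06-2X/6-31G(d) and 39.8 kcal/mol at ωB97M-V/def2-TZVP.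

We can pair these methods with the one that supplied the geometries. The first pairing goes like this: set against B3LYP-D3(BJ)/def2-SVP, B3LYP/6-31G(d)//B3LYP-D3(BJ)/def2-SVP lowers the barrier, counted from the minimum at the reactant end of the path, by 2.2 kcal/mol, both in electronic energy in the gas phase. The second pairing is this: set against B3LYP-D3(BJ)/def2-SVP, M06-2X/6-31G(d)//B3LYP-D3(BJ)/def2-SVP moves the barrier, counted from the minimum at the reactant end of the path, by 0.7 kcal/mol, which counts as about the same, both in electronic energy in the gas phase.

That leaves the other end of the path.

The step has a reaction energy of 32.8 kcal/mol in electronic energy between the minima at the two ends of the path at B3LYP-D3(BJ)/def2-SVP in the gas phase.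

It also has a reaction energy of 24.4 kcal/mol in electronic energy between the minima at the two ends of the path at ωB97M-V/def2-TZVP//B3LYP-D3(BJ)/def2-SVP in the gas phase.

The blind forecast of 8.0 kcal/mol for the reaction energy in electronic energy between the minima at the two ends of the path at ωB97M-V/def2-TZVP//B3LYP-D3(BJ)/def2-SVP in the gas phase came out 16.4 kcal/mol too low.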